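`CC[C@@H]1[C@@H](C(=O)OC)[C@:1]2(C)[N:4]=[N:6][C@H:5]1[N:3]=[N:7]2>>CC[C@@H]1[C@@H](C(=O)OC)[C:1](C)=[N:4][N:6]=[CH:5]1.[N:3]#[N:7]`

`COC(=O)[C@H]1[C@H]([N+](=O)[O-])[C@@H:5]2[N:6]=[N:4][C@@:1]1(C)[N:7]=[N:3]2>>COC(=O)[C@H]1[C@H]([N+](=O)[O-])[CH:5]=[N:6][N:4]=[C:1]1C.[N:3]#[N:7]`

Taken from left to right as drawn, each of the two reactions is a retro-Diels-Alder loss of dinitrogen from the bridged adduct of an azine and an alkene or allene.

One change separates the two structures: the ethyl member has an ethyl group where the nitro member has a nitro group. Each left-hand side is one bridged bicyclic molecule. Its bridgehead carbons, C1 with a methyl group and C5 with a hydrogen, are linked by three bridges: N4 and N6 joined by a double bond, N7 and N3 joined by a double bond, and a two-carbon bridge. Each right-hand side is two molecules: dinitrogen, made of N3 and N7, and a ring of six atoms, namely C1, N4, N6, C5 and the two carbons of the old bridge. The bonds that are gone on the right are the same in both members: C1-N7 and N3-C5 break. No pair of atoms unbonded on the left is bonded on the right. Among the bonds that remain, C1-N4 rises to a double bond, and so does C5-N6. N6-N4 drops to a single bond. N7-N3, double on the left, is the triple bond of dinitrogen on the right. In both members, the changed group stands on the bridge carbon bonded to C5, next to an atom whose bonds change and on no such atom itself. On the right-hand side it keeps that place, on the ring carbon bonded to C5.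

Either member's reaction energy is a difference between the separate, relaxed molecules of the two sides: right-hand side less left-hand side; gas phase and electronic energy are common to the four reaction energies; reaction energies are ranked with their signs, the more negative being the lower, and not ranked at 1.0 kcal/mol or less apart; structures are not part of the comparison: reactants and products are those optimised at B3LYP-D3(BJ)/def2-SVP for both levels.

At B3LYP/def2-SVP the ethyl member shows a reaction energy of -38.1 kcal/mol, the nitro member one of -41.0 kcal/mol; the nitro member's reaction energy is the lower of the two, by 2.9 kcal/mol.

At B3LYP-D3(BJ)/def2-SVP, -32.2 kcal/mol is computed as the reaction energy of the ethyl member, -35.6 kcal/mol as that of the nitro member; the difference comes to 3.4 kcal/mol, and the lower value belongs to the nitro member.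

The difference, the nitro member's reaction energy less the ethyl member's, is what a formal exchange would cost or give: the nitro member's reaction forwards together with the ethyl member's backwards.

As the level changes, the ethyl member's reaction energy shifts by +5.9 kcal/mol, the nitro member's by +5.4 kcal/mol; the difference reads -2.9 kcal/mol at B3LYP/def2-SVP and -3.4 kcal/mol at B3LYP-D3(BJ)/def2-SVP and so changes by 0.5 kcal/mol.

The count for this class covers 416 pairs built from 385 reactions: a reaction energy shifts by 5.3 kcal/mol in the median, a difference by 0.3 kcal/mol (sizes only); eight in ten differences change by 0.6 kcal/mol at most; for the 199 pairs that can be ranked at B3LYP/def2-SVP, the ranking at B3LYP-D3(BJ)/def2-SVP is the same in 170, reversed in none and too close to call in 29; the pairs counted for the class include this pair.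

For one more pair from the class, take the difference at B3LYP-D3(BJ)/def2-SVP to be its value at B3LYP/def2-SVP: within 0.6 kcal/mol of that value eight times out of ten; the lower member stays the lower in 170 of 199 pairs that can be ranked; one reaction energy alone shifts by 5.3 kcal/mol in the median, at least double the 0.3 kcal/mol of a difference; the 0.6 kcal/mol reflects how the differences scatter, not how accurate either level is.

Carried over unchanged, this pair's difference would be off by 0.5 kcal/mol, within the 0.6 kcal/mol allowed; and the nitro member keeps the lower reaction energy from B3LYP/def2-SVP to B3LYP-D3(BJ)/def2-SVP.

How often such an estimate holds was counted on some computed cases of the class; for further cases it may hold less often.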